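Student: Given `N1[C@@H:2]2[CH:6]=[CH:3][CH2:7][C@H:5]12>>N1[CH:2]=[CH:6][CH:3]=[CH:7][CH2:5]1`, which bonds change, how high is the barrier, and what can I carry from it to a further step of this kind?

Tutor: C5-H7 has to form, C7-H7 has to break and C2-C5 has to break. A class here gathers steps in which the same bonds change; in this step a carbon-hydrogen bond forms, a carbon-carbon bond breaks, a carbon-hydrogen bond breaks, two carbon-carbon single bonds become double bonds and a carbon-carbon double bond becomes a single bond; its fellow members are steps that start from one molecule, from two public data sets, recomputed here. The class takes in which changing bonds share an atom and leaves out all else in a structure; in size the members go up to 9 non-hydrogen atoms. Now the reactant, which has two rings. A five-membered carbon ring, C2, C6, C3, C7 and C5, shares two atoms, C2 and C5, with a three-membered ring of C2, C5 and a nitrogen that carries one hydrogen. C2 and C5 each bear that nitrogen and one hydrogen. C6 and C3 carry one hydrogen each and are joined by the one double bond of the reactant. C7 is a methylene carbon, with H7 and a second hydrogen. Breaking the edge shared by the two rings opens both. In the step, C7-C3 rises to a double bond, C3-C6 drops to a single bond and C6-C2 rises to a double bond. At the saddle point the reacting atoms C5, H7, C7, C3, C6 and C2 form a ring of six atoms. The product has a new six-membered ring of the nitrogen and five carbons, in which C5 now bears two hydrogens, the former H7 among them, and C2, C6, C3 and C7 bear one each. The two barriers are taken from the minimum at the reactant end of the path; one level serves throughout, B3LYP-D3(BJ)/def2-SVP in the gas phase, for geometries and harmonic frequencies too; in this class one molecule passes through the saddle point. To the electronic barrier is added the change in zero-point energy, the energy that a molecule's vibrations keep even at absolute zero. This step's barrier: 52.9 kcal/mol in electronic energy, 48.9 kcal/mol with zero-point energy; the correction is -4.0 kcal/mol. 30 steps counted for the class: a median correction of -4.6 kcal/mol, four in five between -5.7 kcal/mol and -3.9 kcal/mol; this step's correction lies inside that range. Taking 4.6 kcal/mol off the electronic barrier of each of these steps gave the one with zero-point energy to within 1.1 kcal/mol in at least four cases in five: the margin to keep. Checked on this step itself: 48.3 kcal/mol from the rule, 48.9 kcal/mol from the calculation, a distance of 0.6 kcal/mol, inside the margin.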